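We put `COC(=O)[N:4]=[N+:7]=[N-:2].CC[C:8](C)=[CH2:5]>>CC[C@@:8]1(C)[N:2]=[N:7][N:4](C(=O)OC)[CH2:5]1` on the board and ask what sits on each reacting atom. N4 carries the methoxycarbonyl group, N7 stands in the middle of the nitrogen chain, and N2 is the bare end of that chain. On the alkene, C5 is a methylene end, while C8 bears a methyl group and an ethyl group. As drawn, N4-C5 forms and N2-C8 forms, so a ring of five atoms closes. C5-C8 drops to a single bond, and N4-N7 drops to a single bond. The step drawn here, read from left to right, is a 1,3-dipolar cycloaddition of an azide to an alkene.

What should this cost us, judged from the structures alone? The forecaster reasoned that a plain hydrocarbon alkene would bring no activation to the barrier, and that the group on N4 would lower it only modestly. For the far end of the step, the forecaster argued that two pi bonds would give way to two new sigma bonds. It expected a clearly exothermic step, with the quaternary carbon at C8 tempering that slightly.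

Now we need a convention for our numbers: energies are given in electronic energy at ωB97M-V/def2-TZVP//B3LYP-D3(BJ)/def2-SVP in the gas phase and a barrier is counted from the separated molecules, unless something else is named. The calculation places the saddle point at a 22.2 kcal/mol barrier in electronic energy above the separated molecules at ωB97M-V/def2-TZVP//B3LYP-D3(BJ)/def2-SVP in the gas phase. The blind forecast of 21.0 kcal/mol for the barrier in electronic energy above the separated molecules at ωB97M-V/def2-TZVP//B3LYP-D3(BJ)/def2-SVP in the gas phase proved 1.2 kcal/mol too low, which counts as a hit.

Let us walk along the kinds of energy from there. With zero-point energy included, we arrive at a 23.0 kcal/mol barrier in electronic energy with zero-point energy above the separated molecules at ωB97M-V/def2-TZVP//B3LYP-D3(BJ)/def2-SVP in the gas phase. Enthalpy brings us to a 22.7 kcal/mol barrier in enthalpy above the separated molecules at ωB97M-V/def2-TZVP//B3LYP-D3(BJ)/def2-SVP in the gas phase. The free energy takes us to a 35.1 kcal/mol barrier in free energy (harmonic, 1 atm) above the separated molecules at ωB97M-V/def2-TZVP//B3LYP-D3(BJ)/def2-SVP in the gas phase. Treating the low modes after Grimme, we have a 36.1 kcal/mol barrier in free energy (low modes after Grimme, 1 atm) above the separated molecules at ωB97M-V/def2-TZVP//B3LYP-D3(BJ)/def2-SVP in the gas phase.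

The standard state of a free energy for dissolved molecules is the reference concentration at which each species is counted. On the molar scale we get a 33.2 kcal/mol barrier in free energy (harmonic, 1 M) above the separated molecules at ωB97M-V/def2-TZVP//B3LYP-D3(BJ)/def2-SVP in the gas phase. The low modes after Grimme give us a 34.2 kcal/mol barrier in free energy (low modes after Grimme, 1 M) above the separated molecules at ωB97M-V/def2-TZVP//B3LYP-D3(BJ)/def2-SVP in the gas phase on that same scale.

Next we keep the structures and change the method. Level after level on the same structures (the saddle point and the minima on both sides, from B3LYP-D3(BJ)/def2-SVP), the barrier in electronic energy above the separated molecules in the gas phase reads 14.7 kcal/mol at B3LYP-D3(BJ)/def2-SVP, 21.1 kcal/mol at M06-2X/6-311+G(d,p), 24.9 kcal/mol at M06-2X/def2-TZVP, 18.7 kcal/mol at PBE0-D3(BJ)/def2-TZVP and 22.2 kcal/mol at ωB97M-V/def2-TZVP. Measured against the geometry's own level, the shifts come one at a time. From B3LYP-D3(BJ)/def2-SVP to M06-2X/6-311+G(d,p)//B3LYP-D3(BJ)/def2-SVP the barrier, counted from the separated molecules, rises by 6.4 kcal/mol; both barriers are in electronic energy in the gas phase. From B3LYP-D3(BJ)/def2-SVP to M06-2X/def2-TZVP//B3LYP-D3(BJ)/def2-SVP the barrier, counted from the separated molecules, rises by 10.2 kcal/mol; both barriers are in electronic energy in the gas phase. From B3LYP-D3(BJ)/def2-SVP to PBE0-D3(BJ)/def2-TZVP//B3LYP-D3(BJ)/def2-SVP the barrier, counted from the separated molecules, rises by 4.0 kcal/mol; both barriers are in electronic energy in the gas phase.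

Where does the step lead? The path ends with a reaction energy of -26.5 kcal/mol in electronic energy between the minima at the two ends of the path at ωB97M-V/def2-TZVP//B3LYP-D3(BJ)/def2-SVP in the gas phase. Its geometry's own level has a reaction energy of -22.9 kcal/mol in electronic energy between the minima at the two ends of the path at B3LYP-D3(BJ)/def2-SVP in the gas phase. The two sides show a reaction energy of -33.2 kcal/mol in electronic energy between the separate, relaxed molecules of the two sides at ωB97M-V/def2-TZVP//B3LYP-D3(BJ)/def2-SVP in the gas phase. The blind forecast of -25.0 kcal/mol for the reaction energy in electronic energy between the separate, relaxed molecules of the two sides at ωB97M-V/def2-TZVP//B3LYP-D3(BJ)/def2-SVP in the gas phase proved 8.2 kcal/mol too high.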